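The step `CS/[CH:8]=[CH:7]/[C:1](C)=[CH2:5].NC(=O)[CH:3]=[CH2:4]>>CS[C@H:8]1[CH:7]=[C:1](C)[CH2:5][C@@H:3](C(N)=O)[CH2:4]1` calls for two new bonds, C5-C3 and C8-C4. C3-C4, C7-C8 and C5-C1 each drop to a single bond, and C1-C7 rises to a double bond. The product has a six-membered ring of C1, C7, C8, C4, C3 and C5, with the methylthio group on C8, the methyl group on C1 and the carbamoyl group on C3. As drawn, from left to right, this step is a Diels-Alder reaction.

What structure stands between the two sides? The optimised saddle point has its reacting atoms in a ring of six atoms, and it is endo, with the amide carbonyl group s-cis to the reacting C3-C4 double bond. The saddle point and the minima on both sides were optimised at one level, and each other level named here is a single point on those structures. How high is the barrier at each level, and what is the reaction energy?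

Start with the level of the optimisation. Here the level is B3LYP-D3(BJ)/def2-SVP in the gas phase, energies are told in electronic energy and a barrier is measured from the separated molecules, save where something else is named. The calculation gives a 10.2 kcal/mol barrier in electronic energy above the separated molecules at B3LYP-D3(BJ)/def2-SVP in the gas phase. Between the two ends of the step lies a reaction energy of -45.5 kcal/mol in electronic energy between the separate, relaxed molecules of the two sides at B3LYP-D3(BJ)/def2-SVP in the gas phase.

What does a single point at M06-2X/def2-TZVP give on the same structures? It returns a 16.4 kcal/mol barrier in electronic energy above the separated molecules at M06-2X/def2-TZVP//B3LYP-D3(BJ)/def2-SVP in the gas phase. Its figure for the two ends is a reaction energy of -44.0 kcal/mol in electronic energy between the separate, relaxed molecules of the two sides at M06-2X/def2-TZVP//B3LYP-D3(BJ)/def2-SVP in the gas phase. With B3LYP-D3(BJ)/def2-SVP as the reference, M06-2X/def2-TZVP//B3LYP-D3(BJ)/def2-SVP gives a barrier, counted from the separated molecules, that is 6.2 kcal/mol higher, in electronic energy in the gas phase.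

And ωB97M-V/def2-TZVP, which shares that basis set? The single point there comes to a 17.3 kcal/mol barrier in electronic energy above the separated molecules at ωB97M-V/def2-TZVP//B3LYP-D3(BJ)/def2-SVP in the gas phase. For the two ends it yields a reaction energy of -46.6 kcal/mol in electronic energy between the separate, relaxed molecules of the two sides at ωB97M-V/def2-TZVP//B3LYP-D3(BJ)/def2-SVP in the gas phase. With B3LYP-D3(BJ)/def2-SVP as the reference, ωB97M-V/def2-TZVP//B3LYP-D3(BJ)/def2-SVP gives a barrier, counted from the separated molecules, that is 7.1 kcal/mol higher, in electronic energy in the gas phase.

One level remains, ωB97X-D/def2-SVP, whose basis set is that of the optimisation. What does it return? This single point delivers a 14.5 kcal/mol barrier in electronic energy above the separated molecules at ωB97X-D/def2-SVP//B3LYP-D3(BJ)/def2-SVP in the gas phase. The two ends stand at a reaction energy of -53.3 kcal/mol in electronic energy between the separate, relaxed molecules of the two sides at ωB97X-D/def2-SVP//B3LYP-D3(BJ)/def2-SVP in the gas phase. With B3LYP-D3(BJ)/def2-SVP as the reference, ωB97X-D/def2-SVP//B3LYP-D3(BJ)/def2-SVP gives a barrier, counted from the separated molecules, that is 4.3 kcal/mol higher, in electronic energy in the gas phase.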